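A: Here is the step as drawn: `CC(C)[C:8]#[C:5][CH2:4][O:9][S:2]C>>CC(C)[C:8]([S@@:2](C)=[O:9])=[C:5]=[CH2:4]`. C8 is the alkyne carbon that carries the isopropyl group, and C5 is its partner in the triple bond. C5 is joined to the methylene carbon C4, C4 to O9, O9 to S2, and S2 carries a methyl group.

B: So a chain of five atoms runs from C8 to S2, with the isopropyl group at one end and the methyl group on sulfur at the other. What changes across the arrow?

A: C8-S2 forms and C4-O9 breaks. C8-C5 drops from a triple to a double bond, C5-C4 rises to a double bond, and O9-S2 rises to a double bond. On the right, the isopropyl group and the sulfur both stand on C8, and C8, C5 and C4 make up the allene. The sulfur keeps its methyl group and its oxygen.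

B: What is the name of the step?

A: The step drawn here, read from left to right, is a [2,3]-sigmatropic rearrangement of a propargylic sulfenate to an allenyl sulfoxide.

B: What shape do the reacting atoms take at the saddle point, and at which level was it found?

A: At the saddle point the reacting atoms form a ring of five atoms: C8, C5, C4, O9 and S2. The saddle point and the minima on both sides were optimised at B3LYP-D3(BJ)/def2-SVP in the gas phase. Every other level here is a single point on those geometries.

B: Then the open questions are plain. How high is the barrier at that level, and what reaction energy stands beside it? What does each other level give for the two, and how large is each shift?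

A: Unless something else is named, an energy here is an electronic energy at B3LYP-D3(BJ)/def2-SVP in the gas phase and a barrier is counted from the reactant at its lowest located minimum. For this step the calculation gives a 21.8 kcal/mol barrier in electronic energy above the reactant at its lowest located minimum at B3LYP-D3(BJ)/def2-SVP in the gas phase. Beside it stands a reaction energy of 4.6 kcal/mol in electronic energy between the reactant and the product, each at its lowest located minimum at B3LYP-D3(BJ)/def2-SVP in the gas phase.

B: Take B3LYP/6-31G(d) next. What does that single point give?

A: It returns a 23.6 kcal/mol barrier in electronic energy above the reactant at its lowest located minimum at B3LYP/6-31G(d)//B3LYP-D3(BJ)/def2-SVP in the gas phase. For the two ends of the step it gives a reaction energy of 5.9 kcal/mol in electronic energy between the reactant and the product, each at its lowest located minimum at B3LYP/6-31G(d)//B3LYP-D3(BJ)/def2-SVP in the gas phase. From B3LYP-D3(BJ)/def2-SVP to B3LYP/6-31G(d)//B3LYP-D3(BJ)/def2-SVP the barrier, counted from the reactant at its lowest located minimum, rises by 1.8 kcal/mol; both barriers are in electronic energy in the gas phase.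

B: Now another functional on the same basis set, PBE0-D3(BJ)/def2-SVP. What comes out there?

A: This single point yields a 22.7 kcal/mol barrier in electronic energy above the reactant at its lowest located minimum at PBE0-D3(BJ)/def2-SVP//B3LYP-D3(BJ)/def2-SVP in the gas phase. The two ends of the step stand at a reaction energy of 3.7 kcal/mol in electronic energy between the reactant and the product, each at its lowest located minimum at PBE0-D3(BJ)/def2-SVP//B3LYP-D3(BJ)/def2-SVP in the gas phase. From B3LYP-D3(BJ)/def2-SVP to PBE0-D3(BJ)/def2-SVP//B3LYP-D3(BJ)/def2-SVP the barrier, counted from the reactant at its lowest located minimum, moves by 0.9 kcal/mol: the two values count as about the same; both barriers are in electronic energy in the gas phase.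

B: That leaves ωB97X-D/6-311+G(d,p), where the functional and the basis set are both new. What are its values for this saddle point?

A: The calculation arrives at a 26.0 kcal/mol barrier in electronic energy above the reactant at its lowest located minimum at ωB97X-D/6-311+G(d,p)//B3LYP-D3(BJ)/def2-SVP in the gas phase. Reactant and product are separated by a reaction energy of 4.3 kcal/mol in electronic energy between the reactant and the product, each at its lowest located minimum at ωB97X-D/6-311+G(d,p)//B3LYP-D3(BJ)/def2-SVP in the gas phase. From B3LYP-D3(BJ)/def2-SVP to ωB97X-D/6-311+G(d,p)//B3LYP-D3(BJ)/def2-SVP the barrier, counted from the reactant at its lowest located minimum, rises by 4.2 kcal/mol; both barriers are in electronic energy in the gas phase. Outside that comparison, ωB97M-V/def2-TZVP, which benchmarks usually find more accurate, gives this step a reaction energy of -3.1 kcal/mol on the same geometries. In electronic energy the step is therefore downhill, not uphill.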